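The problem is set as follows. An aziridinium ylide and methanimine combine in one step to an open-chain product: `CC(C)(C)[N@@+:1]1(N)C[CH-:5]1.C=[NH:7]>>C=[N:7][CH2:5]C[N:1](N)C(C)(C)C`. How high is the barrier, and what kind of transition state does the step have? On the convention of the answer: barriers are counted from the separate reactants, each as the data set optimised it on its own; unless something else is named they are given in electronic energy, in the gas phase, at B3LYP-D3/TZVP. Bond orders and charges are ours, at B3LYP-D3(BJ)/def2-SVP on the geometries of the RGD1 data set; the energies are that set's own, at B3LYP-D3/TZVP; the set assigned the saddle point to this reaction with a trained classifier, and it reports no path followed from it at a DFT level.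

The solution begins with the drawn structures. In the reactant `CC(C)(C)[N@+:1]1(N)[CH-:5]C1` a three-membered ring holds N1, C5 and a methylene carbon. N1 carries a formal positive charge, a tert-butyl group and an amino group; C5 carries a formal negative charge. The partner `C=[NH:7]` has a carbon-nitrogen double bond, and its nitrogen N7 bears H7. In the product `C=[N:7][CH2:5]C[N:1](N)C(C)(C)C` the ring is open, N1 is a neutral nitrogen with three substituents, and C5 is bonded to both N7 and the former H7. Four bonds therefore change. C5-N1 breaks and N7-H7 breaks. C5-N7 forms and C5-H7 forms. The carbon of the ylide thus ends up inserted between the nitrogen and the hydrogen of the imine.

What would one expect from the structures alone? The forecaster reasoned that the negative charge on C5 beside the positive N1 makes the ring bond weak. It reasoned that opening the small ring and cancelling the charge separation should pay for much of the bond breaking. The forecaster thought that the lone pair of N7 would assist the departure of N1. The forecaster expected C5-N1 to be clearly stretched at the saddle point, and it expected N7-H7 to be only slightly lengthened there. The forecaster pictured the hydrogen transfer as something that would be completed once the heavy atoms were committed. The barrier should then be moderate, in the forecaster's view, since the ring bond would have to be largely broken while the new bonds could compensate only in part.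

The geometry comes next. The saddle point shows 1.26 Å for C5-H7 and 2.34 Å for C5-N7 and 2.05 Å for C5-N1 and 1.30 Å for N7-H7 at the transition state. On the ring bond: the forecast of 2.05 Å for C5-N1 came out exactly right, which counts as a hit. On the bond from nitrogen to hydrogen: the forecast of 1.15 Å for N7-H7 came out 0.15 Å too short, which counts as a hit.

How far has each bond changed? A word on the measures used: charges are IAO charges and bond orders are Wiberg bond orders in the IAO basis, at B3LYP-D3(BJ)/def2-SVP on the data set's geometries. For the two breaking bonds, C5-N1 has made 66% of its change in bond order at the transition state, and N7-H7 has made 59% of its change in bond order. For the two forming bonds, C5-H7 has made 59% of its change in bond order, and C5-N7 has made 41% of its change in bond order. Among the comparisons that the calculation allows, C5-N1 is further along than C5-N7 at the transition state, and at the transition state, N7-H7 is further along than C5-N7. For the two bonds to the ylide carbon that are new, the bond order of C5-N7 at the transition state, 0.42, is smaller than that of C5-H7, 0.55. The forecaster's picture of the hydrogen transfer following the heavy atoms thus did not hold for C5-N7, which lags behind the transfer. The calculation gives a synchronicity of 0.91 at the transition state. Over all four bonds, the four forming and breaking bonds have made 56% of their change in bond order on average at the transition state, and this is a central transition state.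

The charges at the same geometry complete the description of the reacting atoms: the calculation gives C5 with a charge of -0.29 e at the transition state and N7 with a charge of -0.37 e, with H7 with a charge of 0.21 e.

The energies remain. For the forward direction the calculation gives a 12.2 kcal/mol barrier in electronic energy at B3LYP-D3/TZVP in the gas phase (above the separate reactants, each as the data set optimised it on its own). On that height: the blind forecast of 18.0 kcal/mol for the barrier in electronic energy at B3LYP-D3/TZVP in the gas phase (above the separate reactants, each as the data set optimised it on its own) came out 5.8 kcal/mol too high. Between the two sides the calculation gives a reaction energy of -80.7 kcal/mol in electronic energy at B3LYP-D3/TZVP in the gas phase (between the molecules of the two sides, each as the data set optimised it on its own). For the way back it gives a reverse barrier in electronic energy at B3LYP-D3/TZVP in the gas phase (above the product as the data set optimised it on its own) that comes to 93.0 kcal/mol.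

Answer: a barrier of 12.2 kcal/mol in electronic energy at B3LYP-D3/TZVP in the gas phase (above the separate reactants, each as the data set optimised it on its own); a central transition state. A second calculation, at the more reliable ωB97M-V/def2-TZVP//B3LYP-D3(BJ)/def2-SVP and with each molecule at its lowest located minimum, gives this step a forward barrier of 24.2 kcal/mol.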